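I begin with what the forecaster had. It could see the structures, the bonds that change, the level and the medium. It could see no number: no energy, no length, nothing from the calculation. I will read the same drawing before I go on.

The reaction is `[C@@H]1(CNC([c:6]2n1c(Br)[c:7](Br)[cH:1]2)=O)CC(O)=O.F[C:9](F)F>>[C:7]1(Br)[C@@H:1]([C:9](F)(F)F)[C:6]2N(C=1Br)[C@@H](CC(O)=O)CNC2=O`.

What happens here is an attack of a small carbon radical on a ring carbon of a five-membered aromatic ring.

I read the substrate. A five-membered ring holds C1, C6, C7, the ring nitrogen and a second brominated carbon. C7 bears the other bromine. A six-membered lactam ring is fused at C6 and the nitrogen, and a carboxylic acid side chain hangs from it. Now the changes. C1-C9 forms. C6-C1 and C1-C7 each drop to a single bond. In the product C1 holds a hydrogen and the trifluoromethyl group.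

Now the forecaster's line of thought, step by step. The forecaster pictured the unpaired electron on C6 beside the ring nitrogen and the carbonyl group, and it expected that site to stabilise the electron. The forecaster reasoned that the radical was electrophilic and very reactive, and that the new carbon-carbon bond would be strong. The forecaster thought the nitrogen lone pair would help charge transfer toward the radical. The two bromines and the carbonyl group should weaken that help somewhat. The forecaster weighed these pulls and expected an easy addition. An easy exothermic addition should have an early transition state. The forming C1-C9 bond should then be long at that point.

I commit to that account and turn to the calculation.

Both energies and geometries were taken from OrbMol v2, a neural network potential.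

Values are gas-phase electronic energy, measured from the isolated molecules.

Energy comes next. The two sides of the step differ by a reaction energy of -26.9 kcal/mol, between the isolated, relaxed molecules of the two sides. Then the climb. The addition has a 2.1 kcal/mol barrier. The blind forecast of 3.0 kcal/mol for the barrier lay 0.9 kcal/mol too high. A single starting conformer underlies the barrier.

Geometry now, one picture at a time. The reactant ring has C6-C1 at 1.37 Å at the path's reactant end and a C1-C7 distance of 1.41 Å at the reactant end. The product has C6-C1 measuring 1.50 Å at the end of the path, a C1-C7 distance of 1.51 Å at the product end and a C1-C9 distance of 1.53 Å at the path's product end. The transition state has C6-C1 at 1.40 Å at the transition state and a C1-C7 distance of 1.43 Å at the saddle point. One bond remains to be read there, the new one. The saddle point holds a C1-C9 distance of 2.20 Å at the saddle. The guess of 2.35 Å for C1-C9 came out 0.15 Å too long. The potential mimics ωB97M-V in def2-TZVPD. A correction fitted to DFT on related steps raised the energy of the separated reactants by four tenths of a kcal/mol.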